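Start with what the drawing gives you: a fluorine and a five-membered ring with two oxygen atoms sit on the same carbon, and a carbonyl carbon stands right beside that carbon, in `O=[C:1]1[CH:2]=[CH:4][C@:8]1(F)C1OCCO1>>O=[C:1]=[CH:2]/[CH:4]=[C:8](\F)C1OCCO1`. As drawn, from left to right, this step is an electrocyclic ring opening of a cyclobutenone to a vinylketene.

What is the reactant? It is a four-membered carbon ring, and its members run C1, C2, C4, C8 and back to C1. C1 is the carbonyl carbon, so it bears its oxygen and carries no hydrogen. C2 and C4 carry one hydrogen each, and the ring's double bond lies between them. C8 carries the fluorine and the five-membered ring. That ring's link to C8 is its own carbon between the two oxygen atoms, and this carbon bears one hydrogen. Count the neighbours of C8: C1, C4, the fluorine and that ring carbon. They are four different neighbours, which makes C8 a stereocentre as drawn.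

Which bonds change? Four of them, all among the labelled carbons. C1-C8 breaks. C1-C2 rises to a double bond. C4-C8 rises to a double bond. C2-C4 drops to a single bond. The fluorine, the five-membered ring and the carbonyl oxygen all stay on the atoms that bear them in the reactant.

And what is new in the product? You now have an open chain. At one end, C1 bears two double bonds, one to its oxygen and one to C2: that is the ketene unit. At the other end, C8 has three neighbours, with a double bond to C4 beside the fluorine and the five-membered ring, and its stereocentre is gone.

Both barriers count from the reactant at its lowest located minimum, at B3LYP-D3(BJ)/def2-SVP in the gas phase, with geometries and harmonic frequencies of that level; in this class one molecule passes through the saddle point. Vibrations keep half a quantum each even at absolute zero: the zero-point energy; its change on the way to the saddle point goes into the barrier. This reaction's barrier: 32.9 kcal/mol in electronic energy, 31.1 kcal/mol with zero-point energy; the correction is -1.8 kcal/mol. Four in five of 606 counted reactions of the class show a correction from -1.9 kcal/mol to -1.5 kcal/mol, median -1.7 kcal/mol. What to try on a further reaction of the class: take off 1.7 kcal/mol, allow a margin of 0.2 kcal/mol; at least four cases in five stayed inside that. 32.9 kcal/mol less 1.7 kcal/mol leaves 31.2 kcal/mol; computed: 31.1 kcal/mol; the gap, 0.1 kcal/mol, lies inside the margin.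

How often such an estimate holds was counted on some computed cases of the class; for further cases it may hold less often.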